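`[Pd+:1](<-[P:6](C)(C(C)(C)C)C(C)(C)C)(<-[OH:4][B-:5]([c:2]1ccc(cc1)F)(O)O)[c:3]1c(F)c(S(N(C2CC2)Cc2ccc(C(=O)NO)cc2)(=O)=O)c(F)cc1F`

A fluorophenyl ring sits on boron B5 through C2, and a polyfluorinated aryl ring sits on palladium Pd1 through C3. The step is drawn here: `[Pd+:1](<-[P:6](C)(C(C)(C)C)C(C)(C)C)(<-[OH:4][B-:5]([c:2]1ccc(cc1)F)(O)O)[c:3]1c(F)c(S(N(C2CC2)Cc2ccc(C(=O)NO)cc2)(=O)=O)c(F)cc1F>>[Pd:1]([c:2]1ccc(cc1)F)(<-[P:6](C(C)(C)C)(C(C)(C)C)C)(<-[OH:4][B:5](O)O)[c:3]1c(cc(F)c(S(N(Cc2ccc(cc2)C(NO)=O)C2CC2)(=O)=O)c1F)F`. Boron B5 also holds O4 and two further hydroxyl groups, and O4 links it to the metal. The ring on palladium carries fluorine atoms and a sulfonyl group, whose nitrogen holds a cyclopropyl ring and a benzyl group ending in a hydroxamic acid. The step is an aryl transfer from boron to palladium (a transmetalation). The phosphine is di-tert-butylmethylphosphine, bound through P6. The source of both energies and geometries is OrbMol v2, a neural network potential. The drawing leaves it out, but C2 bridges B5 and Pd1 from the start. The bond Pd1-C2 is completed, and C2-B5 is lost. This is one step of the cycle, from a complex taken as formed.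

The forecaster saw a cationic palladium center carrying an electron-poor aryl group and a strongly donating phosphine, with the borate already held through O4 and C2 leaning onto the metal, and judged that no ligand had to leave and no bridge had to form. The fluorinated aryl made palladium more electrophilic, while the aryl on the anionic boron stayed a good carbon nucleophile, and together these pointed to a small barrier. The main cost was placed in stretching C2-B5 while the ring rotated toward a sigma-bound position on the metal, inside the tight ring of Pd1, O4, B5 and C2. The step was judged clearly downhill, as a true palladium-aryl bond replaced a weak contact, boron relaxed to a neutral boric acid still attached through O4, and the charge separation of the start collapsed. Against this stood C2 opposite the phosphine and O4 turning into a poorer donor. At the transition state the forming bond was thought almost made, given the contact already present at the start, while the breaking bond was thought only partly stretched, in an early crossing on the boron side.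

Energies are gas-phase electronic energy, counted from the starting form. The calculation gives a barrier of 6.4 kcal/mol. One starting conformer stands behind the barrier. For the barrier the forecast stood at 9.0 kcal/mol, 2.6 kcal/mol too high. The step ends 14.8 kcal/mol below its start and leaves a barrier of 21.2 kcal/mol for the way back. On the end minus the start the forecaster said -17.0 kcal/mol, which is 2.2 kcal/mol too low. The potential aims to copy ωB97M-V in def2-TZVPD. The geometry follows. Pd1-C2 moves from 2.31 Å at the outset to 2.16 Å at the top and to 2.03 Å at the finish. For the forming bond at the transition state the guess was 2.15 Å, 0.01 Å too short. C2-B5 is 1.67 Å at the outset and 1.95 Å at the top. The forecast of 1.95 Å for the breaking bond at the transition state met the computed value. At the top C2 stands opposite P6, and O4 opposite C3. Pd1-O4 is 2.10 Å at the outset and 2.13 Å at the top. Pd1-C3 stays at 1.99 Å throughout, and at the top Pd1-P6 reads 2.31 Å; it is 2.28 Å at the outset and 2.40 Å at the finish. The angle C3-Pd1-C2 is 102° at the outset, 91° at the top and 82° at the finish. At the outset the sum of the three oxygen-boron-oxygen angles at B5 is 328°, at the top 341°, at the finish 360°.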